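Start with the drawing: `O=[N+]([O-])/[CH:9]=[CH:1]/[CH:4]=[CH2:6].COC(=O)C[CH:8]=[O:5]>>COC(=O)C[C@@H:8]1[CH2:6][CH:4]=[CH:1][C@@H:9]([N+](=O)[O-])[O:5]1`. The nitro group sits on C9, at one end of the four-carbon chain, and the other end, C6, is a plain methylene end. The aldehyde carbon C8 carries a short side chain with the ester group, and O5 is the aldehyde oxygen. The step drawn here, read from left to right, is a hetero-Diels-Alder reaction of a diene with a heterodienophile. Two new bonds form in the same step, C6-C8 and C9-O5, so the drawn product is a six-membered ring. C4-C1 rises to a double bond. C6-C4 and C1-C9 drop to a single bond, and so does C8-O5.

How high should the climb be? The forecaster judged a carbonyl group a poor dienophile next to an alkene. It reasoned that the nitro group would make the diene electron-poor, so the pairing would not be strongly activated. The barrier should stand above that of an all-carbon cycloaddition. The forecaster reasoned that two sigma bonds would replace two pi bonds. It expected the strong carbon-oxygen pi bond to hold the energy released in check. The step should still run clearly downhill.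

Before any figure, note that the level is ωB97M-V/def2-TZVP//B3LYP-D3(BJ)/def2-SVP in the gas phase, the energies are given in electronic energy and a barrier is counted from the separated molecules, unless something else is named. The calculation arrives at a barrier of 24.9 kcal/mol at ωB97M-V/def2-TZVP//B3LYP-D3(BJ)/def2-SVP in the gas phase, in electronic energy, above the separated molecules. On the height of this barrier, the blind forecast of 27.0 kcal/mol for the barrier in electronic energy above the separated molecules at ωB97M-V/def2-TZVP//B3LYP-D3(BJ)/def2-SVP in the gas phase came out 2.1 kcal/mol too high.

The same saddle point also has a barrier of 28.9 kcal/mol at ωB97M-V/def2-TZVP//B3LYP-D3(BJ)/def2-SVP in the gas phase, in electronic energy, above the complex of the two partners. Counted from the complex of the two partners the barrier in electronic energy at B3LYP-D3(BJ)/def2-SVP in the gas phase is 8.2 kcal/mol higher than counted from the separated molecules. One caution: in a basis of this size each partner borrows the other's basis functions once the two are close, which lowers the complex and the transition state by a few kcal/mol against the separated molecules (basis-set superposition).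

Hold the structures fixed and change the method. One set of structures, the saddle point and the minima on both sides as optimised at B3LYP-D3(BJ)/def2-SVP, gives a barrier in electronic energy above the separated molecules in the gas phase of 17.7 kcal/mol at B3LYP-D3(BJ)/def2-SVP, 21.1 kcal/mol at PBE0-D3(BJ)/def2-TZVP, 25.7 kcal/mol at ωB97X-D/6-311+G(d,p), 27.5 kcal/mol at ωB97X-D/def2-TZVP and 24.9 kcal/mol at ωB97M-V/def2-TZVP. Each method can also be set against the geometry's own level. In electronic energy in the gas phase, the change from B3LYP-D3(BJ)/def2-SVP to PBE0-D3(BJ)/def2-TZVP//B3LYP-D3(BJ)/def2-SVP raises the barrier, counted from the separated molecules, by 3.4 kcal/mol. Likewise, in electronic energy in the gas phase, the change from B3LYP-D3(BJ)/def2-SVP to ωB97X-D/6-311+G(d,p)//B3LYP-D3(BJ)/def2-SVP raises the barrier, counted from the separated molecules, by 8.0 kcal/mol. And in electronic energy in the gas phase, the change from B3LYP-D3(BJ)/def2-SVP to ωB97X-D/def2-TZVP//B3LYP-D3(BJ)/def2-SVP raises the barrier, counted from the separated molecules, by 9.8 kcal/mol.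

Then the surroundings, with two continuum treatments each of two solvents. Going from the gas phase to a conductor-like polarizable continuum model of acetonitrile at B3LYP-D3(BJ)/def2-SVP, in electronic energy, raises the barrier, counted from the separated molecules, by 4.3 kcal/mol, and going from the gas phase to the SMD (solvation model based on density) continuum model of acetonitrile at B3LYP-D3(BJ)/def2-SVP, in electronic energy, raises the barrier, counted from the separated molecules, by 3.8 kcal/mol. For the second solvent, going from the gas phase to a conductor-like polarizable continuum model of toluene at B3LYP-D3(BJ)/def2-SVP, in electronic energy, raises the barrier, counted from the separated molecules, by 2.5 kcal/mol, and going from the gas phase to the SMD (solvation model based on density) continuum model of toluene at B3LYP-D3(BJ)/def2-SVP, in electronic energy, raises the barrier, counted from the separated molecules, by 2.6 kcal/mol.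

Now where the step leads. The path has a -19.0 kcal/mol reaction energy at ωB97M-V/def2-TZVP//B3LYP-D3(BJ)/def2-SVP in the gas phase, in electronic energy, between the minima at the two ends of the path. It has a -14.1 kcal/mol reaction energy at B3LYP-D3(BJ)/def2-SVP in the gas phase, in electronic energy, between the minima at the two ends of the path. The two sides have a -33.6 kcal/mol reaction energy at ωB97M-V/def2-TZVP//B3LYP-D3(BJ)/def2-SVP in the gas phase, in electronic energy, between the separate, relaxed molecules of the two sides. The blind forecast of -17.0 kcal/mol for the reaction energy in electronic energy between the separate, relaxed molecules of the two sides at ωB97M-V/def2-TZVP//B3LYP-D3(BJ)/def2-SVP in the gas phase came out 16.6 kcal/mol too high.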